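`CC(=O)O[C:3]1=[C:2](C)[CH2:4][S:9](=O)(=O)[CH2:6]1>>CC(=O)O[C:3]([C:2](C)=[CH2:4])=[CH2:6].O=[S:9]=O`

`CO[C:3]1=[C:2](C)[CH2:4][S:9](=O)(=O)[CH2:6]1>>CO[C:3]([C:2](C)=[CH2:4])=[CH2:6].O=[S:9]=O`

One class holds both reactions shown: taken from left to right as drawn, either one is a cheletropic loss of sulfur dioxide from a 3-sulfolene to a diene.

The single change between the two structures is the group on C3: the acetoxy member carries an acetoxy group there, the methoxy member a methoxy group. On the left-hand side of each reaction stands one molecule, a five-membered ring of C2, C3, C4, C6 and S9, with a double bond between C2 and C3. On the right-hand side stand two molecules: sulfur dioxide, which holds S9, and an open-chain diene, which holds the carbon atoms in the sequence C6, C3, C2, C4. In both reactions, C4-S9 and C6-S9 are gone, and the ring is open. C4-C2 rises to a double bond, C3-C6 rises to a double bond, and C2-C3 drops to a single bond. The changed group is bonded through its oxygen atom to C3 on both sides of each reaction. C3 is therefore itself an atom whose bonds change, as an end of both C2-C3 and C3-C6. On the left-hand side it stands next to C6, an end of the C6-S9 bond that breaks, and two bonds from S9 by way of C6.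

A difference of 1.0 kcal/mol or less is too close to call; above that, the lower reaction energy is the more negative or less positive one; a reaction energy is, for both members, the difference between the separate, relaxed molecules of the two sides, left-hand side subtracted from right-hand side; at neither level is a structure relaxed again: reactants and products stand as optimised at B3LYP-D3(BJ)/def2-SVP; only the level changes; the reaction energies stay electronic and in the gas phase. Taken at B3LYP/def2-SVP, the reaction energy is 3.0 kcal/mol in the acetoxy member's case and -1.5 kcal/mol in the methoxy member's, so that the methoxy member lies 4.5 kcal/mol lower. The acetoxy member has a reaction energy of 9.0 kcal/mol at B3LYP-D3(BJ)/def2-SVP, the methoxy member one of 5.0 kcal/mol: a difference of 4.0 kcal/mol, and the methoxy member lies lower. Subtracting the acetoxy member's reaction energy from the methoxy member's gives the energy of a formal exchange: the methoxy member's reaction forwards, the acetoxy member's backwards. Putting B3LYP-D3(BJ)/def2-SVP in place of B3LYP/def2-SVP shifts the acetoxy member's reaction energy by +6.0 kcal/mol and the methoxy member's by +6.5 kcal/mol; the difference reads -4.5 kcal/mol at B3LYP/def2-SVP and -4.0 kcal/mol at B3LYP-D3(BJ)/def2-SVP and so changes by 0.5 kcal/mol. From 293 reactions of this class 397 pairs were formed and counted: 0.3 kcal/mol is the median size of a difference's change, 7.8 kcal/mol that of a reaction energy's shift; in eight pairs out of ten the change is 0.9 kcal/mol or less; a lower member is named at B3LYP/def2-SVP in 300 pairs; at B3LYP-D3(BJ)/def2-SVP that member stays lower in 284, gives way in none, and the call is too close in 16; this pair is part of that count. Looking ahead to the next pair of this class, the difference at B3LYP/def2-SVP is kept as the estimate at B3LYP-D3(BJ)/def2-SVP, with 0.9 kcal/mol either way covering eight cases out of ten; of the 300 ranked pairs the ranking survives in 284; the 0.3 kcal/mol of a difference compares with 7.8 kcal/mol for a reaction energy on its own: at least double; the 0.9 kcal/mol reflects how the differences scatter, not how accurate either level is. In this pair the difference changes by 0.5 kcal/mol, within the rule's 0.9 kcal/mol; the methoxy member stays the lower member, at B3LYP/def2-SVP and at B3LYP-D3(BJ)/def2-SVP.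

How often such an estimate holds was counted on some computed cases of the class; for further cases it may hold less often.

The def2-SVP basis is too small for the bonds of oxidised sulfur. With the geometries unchanged, a better level, ωB97M-V/def2-TZVP, gives reaction energies of +18.2 kcal/mol for the acetoxy member and +14.5 kcal/mol for the methoxy member.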